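What sits on the reacting atoms? In `COC[CH2:1][OH:4]` the carbon C1 bears the hydroxyl oxygen O4, which carries H4, and next to C1 stands a methylene group with a methoxy group on it. In `[O:9]=[CH:5]C1CC1` the carbonyl carbon C5 is doubly bonded to O9 and bears a cyclopropyl ring. Written out with its labels, the change is `COC[CH2:1][OH:4].C1CC1[CH:5]=[O:9]>>COC[CH:1]=[O:4].C1CC1[CH2:5][OH:9]`. As drawn, from left to right, this step is an uncatalysed transfer of two hydrogens from an alcohol to a carbonyl group. What has to happen at the atoms? H1 passes from C1 to C5, and H4 passes from O4 to O9. H1-C1 breaks, O4-H4 breaks, H1-C5 forms and H4-O9 forms. C1-O4 rises to a double bond and C5-O9 drops to a single bond.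

What could be said before any calculation? The forecaster reasoned that both hydrogens would move in one event through a cyclic arrangement. It argued that H1 would travel as a hydride-like unit with no metal or acid to polarise the carbonyl. And the balance of the two sides? The forecaster reasoned that the cyclopropyl ring would stabilise the starting aldehyde by donating electron density into its carbonyl. It thought the ether oxygen in the new aldehyde would weaken that carbonyl by induction. The forecaster concluded that the step would cost energy overall.

A barrier needs a named zero and a named kind of energy. Here, unless something else is named, barriers are counted from the separated molecules and given in electronic energy, in the gas phase, at ωB97M-V/def2-TZVP//B3LYP-D3(BJ)/def2-SVP. How high is the saddle point, then? In the calculation it carries a 32.5 kcal/mol barrier at ωB97M-V/def2-TZVP//B3LYP-D3(BJ)/def2-SVP in the gas phase, in electronic energy, above the separated molecules. The blind forecast of 36.0 kcal/mol for the barrier in electronic energy above the separated molecules at ωB97M-V/def2-TZVP//B3LYP-D3(BJ)/def2-SVP in the gas phase came out 3.5 kcal/mol too high.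

Does the count change when the partners already sit together in a complex? From that start the path shows a 36.6 kcal/mol barrier at ωB97M-V/def2-TZVP//B3LYP-D3(BJ)/def2-SVP in the gas phase, in electronic energy, above the complex of the two partners. How far apart do the two zeros lie at the level that supplied the geometries? Counted from the complex of the two partners the barrier in electronic energy at B3LYP-D3(BJ)/def2-SVP in the gas phase is 6.5 kcal/mol higher than counted from the separated molecules. The depth of the complex is no sharp number here: in a double-zeta basis close partners borrow each other's basis functions, and that lowers both the complex and the transition state by a few kcal/mol against the separated molecules.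

What of the method itself, with the structures held fixed? One set of structures, the saddle point and the minima on both sides as optimised at B3LYP-D3(BJ)/def2-SVP, gives a barrier in electronic energy above the separated molecules in the gas phase of 24.4 kcal/mol at B3LYP-D3(BJ)/def2-SVP, 32.4 kcal/mol at M06-2X/6-311+G(d,p), 31.6 kcal/mol at M06-2X/def2-TZVP, 25.1 kcal/mol at PBE0-D3(BJ)/def2-TZVP and 32.5 kcal/mol at ωB97M-V/def2-TZVP. Taken one at a time, with B3LYP-D3(BJ)/def2-SVP as the reference, M06-2X/6-311+G(d,p)//B3LYP-D3(BJ)/def2-SVP gives a barrier, counted from the separated molecules, that is 8.0 kcal/mol higher, in electronic energy in the gas phase. Next, with B3LYP-D3(BJ)/def2-SVP as the reference, M06-2X/def2-TZVP//B3LYP-D3(BJ)/def2-SVP gives a barrier, counted from the separated molecules, that is 7.2 kcal/mol higher, in electronic energy in the gas phase. Finally, with B3LYP-D3(BJ)/def2-SVP as the reference, PBE0-D3(BJ)/def2-TZVP//B3LYP-D3(BJ)/def2-SVP moves the barrier, counted from the separated molecules, by no more than 0.7 kcal/mol, in electronic energy in the gas phase: the two values count as about the same.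

Where does the step lead, and what does its end cost? The path closes with a 4.6 kcal/mol reaction energy at ωB97M-V/def2-TZVP//B3LYP-D3(BJ)/def2-SVP in the gas phase, in electronic energy, between the minima at the two ends of the path. The geometry's own level gives a 4.2 kcal/mol reaction energy at B3LYP-D3(BJ)/def2-SVP in the gas phase, in electronic energy, between the minima at the two ends of the path. The separated molecules show a 6.8 kcal/mol reaction energy at ωB97M-V/def2-TZVP//B3LYP-D3(BJ)/def2-SVP in the gas phase, in electronic energy, between the separate, relaxed molecules of the two sides. The blind forecast of 3.0 kcal/mol for the reaction energy in electronic energy between the separate, relaxed molecules of the two sides at ωB97M-V/def2-TZVP//B3LYP-D3(BJ)/def2-SVP in the gas phase came out 3.8 kcal/mol too low.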